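The reactant `[H]/[O+:6]=[C-:2]/[C:3](=C/C)[CH2:9]C` carries a two-coordinate carbon, C2, drawn with a formal negative charge and bonded to only two neighbours. One neighbour is the protonated oxygen O6, drawn with a formal positive charge and a double bond to C2. The other is C3, an alkene carbon that also holds an ethyl group through its methylene carbon C9 and is doubly bonded to a carbon bearing a methyl group. In the product `CC=[C:3]=[C:2]([OH:6])[CH2:9]C` the ethyl group stands on C2, O6 is an ordinary hydroxyl oxygen, and C3 is the middle carbon of two cumulated double bonds. Reading one drawing against the other, C9-C2 forms and C9-C3 breaks, so the ethyl group moves from one carbon to the carbon next to it. In the same step C2-O6 drops to a single bond and C2-C3 rises to a double bond. The atoms C9, C2 and C3 make up a three-membered ring at the transition state, and C2-O6 lies outside that ring.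

Several questions are open. How high does the energy stand while C9 is held between its two carbon partners? Where on the path does the transition state lie? Does the shift pass through any resting point on the way?

Some conventions are needed before the path can be followed: the bond orders are of Wiberg's kind, in the IAO basis, and energies are given in electronic energy at B3LYP-D3(BJ)/def2-SVP in the gas phase, unless something else is named, and a barrier is counted from the minimum at the reactant end of the path. On the question of a resting point, the path runs in one stage.

The place to look is the triangle of C9, C2 and C3, at the region where the migrating methylene carbon has two partial bonds. Here the two distances from C9 and their bond orders tell how the carbon is shared: 52% into the stretch of the path in which the bonds change, the electronic energy at B3LYP-D3(BJ)/def2-SVP in the gas phase stands at 44.7 kcal/mol above the minimum at the reactant end of the path; C9-C2 is 1.93 Å long (bond order 0.42), C9-C3 is 1.91 Å long (0.53). Each of the two bonds to C9 has its own midpoint on the path: C9-C3 is half changed at 53% of the stretch of the path in which the bonds change, and C9-C2 is half changed at 57% of that stretch.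

Where is the top of the path? In the calculation, the transition state comes at 56% of that stretch. Judged by how far the bond changes have come, the transition state is central. The saddle point gives the rearrangement a barrier in electronic energy above the minimum at the reactant end of the path at B3LYP-D3(BJ)/def2-SVP in the gas phase that comes to 45.2 kcal/mol. A single-point energy on the same geometries yields a barrier in electronic energy above the minimum at the reactant end of the path at ωB97M-V/def2-TZVP//B3LYP-D3(BJ)/def2-SVP in the gas phase that comes to 46.3 kcal/mol.

Beyond the saddle point the thing to watch is again C9: how long its bond to C2 has become, what remains between C9 and C3, and where the energy stands near the product end of the stretch. There the ethyl group is to be found on the carbon that bears the hydroxyl group, and C3 is left with its two carbon neighbours of the cumulated system. Close to the end, 97% into the stretch of the path in which the bonds change, the electronic energy at B3LYP-D3(BJ)/def2-SVP in the gas phase stands at 13.4 kcal/mol above the minimum at the reactant end of the path; C9-C2 is 1.60 Å long (bond order 0.93), C9-C3 is 2.21 Å long (0.05).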